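In `C[C:6](=[CH2:3])[CH-:1][N+:9]#[C:8]C(F)(F)F>>C[C:6]1=[CH:1][N:9]=[C:8](C(F)(F)F)[CH2:3]1`, C8-C3 is the one bond to be made, and none is to be broken outright. As drawn, from left to right, this step is a 1,5-electrocyclisation of a C-vinyl nitrile ylide.

What is the molecule on the left? It is an open chain with two formal charges: positive on N9 and negative on C1, which carries one hydrogen. N9 is triply bonded to C8. On its other side, C1 is bonded to C6, which carries a methyl group and is doubly bonded to C3, a methylene end.

What is the molecule on the right? It is a neutral five-membered ring of four carbons and one nitrogen, running C6, C1, N9, C8, C3 and back to C6. The formal charges of the chain are gone.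

Which drawn bonds change their order on the way across? C6-C3 drops to a single bond. C1-C6 rises to a double bond. The triple bond between N9 and C8 on the left is a double bond on the right.

What stands at the two ends of the new bond? C8 carries the trifluoromethyl group, and C3 carries two hydrogens.

The geometries come from B3LYP-D3(BJ)/def2-SVP and stay the same at both levels; reaction energies are differences between the reactant and the product, each at its lowest located minimum; the energies are electronic, in the gas phase. This step's reaction energy reads -42.7 kcal/mol at B3LYP-D3(BJ)/def2-SVP and -49.6 kcal/mol at ωB97M-V/def2-TZVP; the shift is -6.9 kcal/mol. For this class (99 counted steps), the shift has its median at -8.9 kcal/mol; -9.8 kcal/mol to -7.5 kcal/mol holds eight of ten; among those counted, this step lies over that span. As to a further step of the class, take 8.9 kcal/mol off the value at B3LYP-D3(BJ)/def2-SVP, and the result estimates its reaction energy at ωB97M-V/def2-TZVP, allowing 1.4 kcal/mol, as far as that span reaches from the median; what the margin covers is the shift's spread among the counted steps, not the error of either level. This step by the rule: -42.7 kcal/mol less 8.9 kcal/mol comes to -51.6 kcal/mol; the calculation at ωB97M-V/def2-TZVP has -49.6 kcal/mol; the difference, 2.0 kcal/mol, is outside the margin.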